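Which bonds have to be made and which have to be broken on the way from left to right in `CC(=O)OCc1cc[c:5](-[c:9]2[n:1][o:4][c:7](=O)[o:2]2)cn1>>CC(=O)OCc1cc[c:5]([N:1]=[C:9]=[O:2])cn1.O=[C:7]=[O:4]`?

One bond has to be made, C5-N1, and three have to be broken: C5-C9, N1-O4 and C7-O2. As drawn, from left to right, this step is a loss of carbon dioxide from a dioxazolone to an isocyanate (the Lossen type).

Let us read the reactant, `CC(=O)OCc1cc[c:5](-[c:9]2[n:1][o:4][c:7](=O)[o:2]2)cn1`, atom by atom. It has a pyridine ring of six atoms, one of them a ring nitrogen that carries no label. The ring carbon next to that nitrogen bears a methylene group, and the methylene group is joined through oxygen to an acetate ester group. That side chain appears unchanged on both sides of the arrow. C5 is the pyridine carbon across the ring from the carbon with the side chain, and it carries a second ring of five atoms: C9, N1, O4, C7 and O2. Walk round this ring. C9 is bonded to C5, has a double bond to N1 and a single bond to O2. N1 is bonded to O4, and O4 to C7. C7 bears a carbonyl oxygen with no label and closes the ring through O2.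

Breaking N1-O4 and C7-O2 opens this ring in two places and divides it into two fragments. C7 departs with O4 and its carbonyl oxygen as carbon dioxide, `O=[C:7]=[O:4]`, and O4-C7 rises to a double bond. In the other product, `CC(=O)OCc1cc[c:5]([N:1]=[C:9]=[O:2])cn1`, C5 bears N1 where it used to bear C9, and C9-O2 rises to a double bond, giving the isocyanate group on the pyridine ring.

Counted from the reactant at its lowest located minimum: electronic energies, gas phase, geometries from B3LYP-D3(BJ)/def2-SVP throughout. This step's barrier is 42.1 kcal/mol at B3LYP-D3(BJ)/def2-SVP and 44.7 kcal/mol at ωB97M-V/def2-TZVP: it moves by +2.6 kcal/mol. In its class, 132 steps computed alike, the same change comes to +3.4 kcal/mol in the median and to between +2.7 kcal/mol and +4.7 kcal/mol in eight of ten: this step lies under the lower end of that span. What to allow for on a next step of this class computed alike: 1.3 kcal/mol around the barrier at B3LYP-D3(BJ)/def2-SVP with the class's median added, as in eight of ten or more of these steps. Held against this step: the sum, 45.5 kcal/mol, lies 0.8 kcal/mol from the barrier at ωB97M-V/def2-TZVP, 44.7 kcal/mol: inside the allowance.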